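`C/[N:2]=[N+:3](\C)[N-:7]c1ccccc1.FC(F)(F)[C:8]#[CH:1]>>C[N:2]1[N:3](C)[N:7](c2ccccc2)[C:8](C(F)(F)F)=[CH:1]1`

`C/[N:2]=[N+:3](\C)[N-:7]C1CCC1.FC(F)(F)[C:8]#[CH:1]>>C[N:2]1[N:3](C)[N:7](C2CCC2)[C:8](C(F)(F)F)=[CH:1]1`

Taken from left to right as drawn, the one reaction is a 1,3-dipolar cycloaddition of an azimine to an alkyne and so is the other.

The single change between the two structures is the group on N7: a phenyl ring in the phenyl member, a cyclobutyl ring in the cyclobutyl member. On the left-hand side of each reaction stand two molecules. One is the azimine, an open chain of three nitrogen atoms, N2, N3 and N7, with a double bond between N2 and N3, a methyl group on N2 and another on N3, a formal positive charge on N3 and a formal negative charge on N7. The other is the alkyne, whose triple bond joins C1, which carries a hydrogen, to C8, which carries the trifluoromethyl group. On the right-hand side of each reaction stands one molecule, a five-membered ring of N2, N3, N7, C8 and C1, with no formal charges. It has two bonds that the left-hand side lacks: N2-C1 and N7-C8. N2-N3 drops to a single bond, and C1-C8, triple on the left, is a double bond on the right. No pair of atoms bonded on the left is parted on the right. The changed group sits directly on N7 on both sides, an atom whose bonds change: on the left it is attached to the negatively charged end of the nitrogen chain, on the right to the ring nitrogen bonded to C8.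

Only the kind of energy changes; level and medium stay B3LYP-D3(BJ)/def2-SVP and the gas phase; which member has the lower, that is the more negative, reaction energy is said only for differences above 1.0 kcal/mol; right-hand side less left-hand side, taken between the separate, relaxed molecules of the two sides: that is either member's reaction energy; the structures of reactants and products were optimised once, at B3LYP-D3(BJ)/def2-SVP, and their harmonic frequencies come from that level too; in the zero-point-corrected energy each molecule's electronic energy is raised by the zero-point energy of its harmonic vibrations.

Taken in electronic energy, the reaction energy is -70.8 kcal/mol in the phenyl member's case and -62.9 kcal/mol in the cyclobutyl member's, so that the phenyl member lies 7.9 kcal/mol lower.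

In the zero-point-corrected energy the phenyl member shows a reaction energy of -66.8 kcal/mol, the cyclobutyl member one of -58.9 kcal/mol: the phenyl member is lower in reaction energy by 7.9 kcal/mol.

Run the cyclobutyl member's reaction forwards and the phenyl member's backwards, on paper: the energy of that exchange is the cyclobutyl member's reaction energy less the phenyl member's.

From electronic energy to the zero-point-corrected energy, +4.0 kcal/mol is the shift of the phenyl member's reaction energy and +4.0 kcal/mol that of the cyclobutyl member's; the difference is +7.9 kcal/mol both times: unchanged to the tenth.

The count for this class covers 570 pairs built from 377 reactions: this change of the kind of energy shifts a reaction energy by 4.0 kcal/mol and the difference within a pair by 0.2 kcal/mol, median sizes; in eight pairs out of ten the difference changes by at most 0.4 kcal/mol; a lower member can be named in electronic energy in 447 pairs: in the zero-point-corrected energy the same member is lower in 431, the other in none, and the call is too close in 16; this pair was itself counted.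

For one more pair from the class, the difference in the zero-point-corrected energy can be put equal to the one in electronic energy, a rule that is off by 0.4 kcal/mol or less eight times out of ten; the lower member stays the lower in 431 of 447 pairs that can be ranked; one reaction energy alone shifts by 4.0 kcal/mol in the median, at least double the 0.2 kcal/mol of a difference; the 0.4 kcal/mol reflects how the differences scatter, not how accurate the harmonic treatment is.

In this pair the difference is the same to the tenth at both settings, within the rule's 0.4 kcal/mol; in electronic energy as in the zero-point-corrected energy, the lower reaction energy belongs to the phenyl member.

How often such an estimate holds was counted on some computed cases of the class; for further cases it may hold less often.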